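In `C1CC[C:9]([CH3:4])([O:7][CH:6]=[O:8])C1>>C1CC[C:9](=[CH2:4])C1.[O:7]=[CH:6][OH:8]`, one bond has to be made, H4-O8, and two have to be broken, H4-C4 and C9-O7. The step drawn here, read from left to right, is an ester pyrolysis (syn elimination of an acid from a carboxylic or carbonic ester). Look at the starting material, `[CH3:4][C:9]1([O:7][CH:6]=[O:8])CCCC1`: a ring of five carbons, with C9 carrying both the methyl carbon C4 and the ester oxygen O7. The hydrogen H4 has to travel from C4 to the carbonyl oxygen O8. On the way, C4-C9 rises to a double bond, O7-C6 rises to a double bond, and C6-O8 drops to a single bond. Taken as a whole, H4, C4, C9, O7, C6 and O8 make up a ring of six atoms at the transition state.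

One saddle point sits between these two sides, and a chemist who asks how hard the step is wants one number from it. Which number is that? How far apart do the different kinds of energy put the same saddle point? Does the choice of standard state touch it at all?

One convention comes before any figure: barriers are counted from the reactant at its lowest located minimum; unless something else is named they are given in electronic energy, in the gas phase, at ωB97M-V/def2-TZVP//B3LYP-D3(BJ)/def2-SVP. The calculation gives a 44.6 kcal/mol barrier in electronic energy above the reactant at its lowest located minimum at ωB97M-V/def2-TZVP//B3LYP-D3(BJ)/def2-SVP in the gas phase.

Real molecules vibrate, and the next entry in the accounts is the zero-point energy of those vibrations. Counting it, the step faces a 40.1 kcal/mol barrier in electronic energy with zero-point energy above the reactant at its lowest located minimum at ωB97M-V/def2-TZVP//B3LYP-D3(BJ)/def2-SVP in the gas phase. Moving on to enthalpy, the same saddle point carries a 40.2 kcal/mol barrier in enthalpy above the reactant at its lowest located minimum at ωB97M-V/def2-TZVP//B3LYP-D3(BJ)/def2-SVP in the gas phase. Free energy comes next, and here the step shows a 39.5 kcal/mol barrier in free energy (harmonic, 1 atm) above the reactant at its lowest located minimum at ωB97M-V/def2-TZVP//B3LYP-D3(BJ)/def2-SVP in the gas phase. Seen as a correction, going from electronic energy to free energy (harmonic, 1 atm) at B3LYP-D3(BJ)/def2-SVP in the gas phase lowers the barrier, counted from the reactant at its lowest located minimum, by 5.1 kcal/mol.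

The soft vibrations can be handled another way. The treatment of low modes after Grimme gives each vibration an entropy between that of a harmonic oscillator and that of a free rotor, closer to the rotor the softer the vibration, while zero-point energy and enthalpy stay harmonic. With that treatment the saddle point carries a 39.8 kcal/mol barrier in free energy (low modes after Grimme, 1 atm) above the reactant at its lowest located minimum at ωB97M-V/def2-TZVP//B3LYP-D3(BJ)/def2-SVP in the gas phase.

The standard state is the last choice to look at. Change it and the count comes to a 39.5 kcal/mol barrier in free energy (harmonic, 1 M) above the reactant at its lowest located minimum at ωB97M-V/def2-TZVP//B3LYP-D3(BJ)/def2-SVP in the gas phase. The same change on the other treatment of the low modes leaves a 39.8 kcal/mol barrier in free energy (low modes after Grimme, 1 M) above the reactant at its lowest located minimum at ωB97M-V/def2-TZVP//B3LYP-D3(BJ)/def2-SVP in the gas phase.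

Where does the step lead? Two molecules come away from the saddle point, `C=C1CCCC1` and `O=CO`. The step has a reaction energy of 11.3 kcal/mol in electronic energy between the minima at the two ends of the path at B3LYP-D3(BJ)/def2-SVP in the gas phase. The path closes with a reaction energy of 12.3 kcal/mol in electronic energy between the minima at the two ends of the path at ωB97M-V/def2-TZVP//B3LYP-D3(BJ)/def2-SVP in the gas phase.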